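`CC(=O)Oc1ccccc1[C:7]1=[CH:8][C:10](=[O:6])[C:9](=[O:3])[O:1]1`

On C7 of the reactant sits a benzene ring, and the ring position next to that attachment carries an acetoxy group, as the drawing shows: `CC(=O)Oc1ccccc1[C:7]1=[CH:8][C:10](=[O:6])[C:9](=[O:3])[O:1]1>>CC(=O)Oc1ccccc1[C:7]([CH:8]=[C:10]=[O:6])=[O:1].[C-:9]#[O+:3]`. As drawn, from left to right, this step is a loss of carbon monoxide from a furan-2,3-dione to an alpha-oxoketene.

The reactant holds a five-membered ring of four carbons and one oxygen. Going round it, C7 is joined by a double bond to C8, C8 by a single bond to C10, C10 to C9, C9 to O1, and O1 back to C7. C8 bears the one hydrogen of this ring. C10 carries O6 as a ketone carbonyl and C9 carries O3 as another carbonyl, so the two carbonyl carbons are bonded directly to each other. O1 stands between C9 and C7, the carbon that bears the benzene ring.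

Two bonds break: O1-C9 in the ring and C9-C10 between the carbonyl carbons. C9 leaves with O3 as carbon monoxide, `[C-:9]#[O+:3]`, where C9-O3 is drawn as a triple bond, with a formal negative charge on C9 and a formal positive charge on O3. The five-membered ring is gone in the other product, `CC(=O)Oc1ccccc1[C:7](=[O:1])[CH:8]=[C:10]=[O:6]`. O1-C7 rises to a double bond, so O1 is now a ketone oxygen on C7. C8-C7 drops to a single bond. C10-C8 rises to a double bond, and with C10-O6, drawn double on both sides, this makes the ketene unit. The acetoxy group and the benzene ring are drawn unchanged.

On geometries from B3LYP-D3(BJ)/def2-SVP throughout: electronic energies in the gas phase, with barriers from the reactant at its lowest located minimum. At B3LYP/def2-SVP this step's barrier is 30.0 kcal/mol, at B3LYP-D3(BJ)/def2-SVP 28.6 kcal/mol: a move by -1.4 kcal/mol. For that change the class's median is -0.5 kcal/mol over 219 steps computed alike; eight of ten lie between -1.0 kcal/mol and -0.2 kcal/mol; this step lies under the lower end of that span. The class's median move, -0.5 kcal/mol, is small: what counts on a next step of this class computed alike is the allowance: the barrier at B3LYP/def2-SVP with the median added came within 0.5 kcal/mol of the barrier at B3LYP-D3(BJ)/def2-SVP in eight of ten or more of these steps. Held against this step: the sum, 29.5 kcal/mol, lies 0.9 kcal/mol from the barrier at B3LYP-D3(BJ)/def2-SVP, 28.6 kcal/mol: outside the allowance.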